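Two substituents flank the reacting atoms in `Clc1ccc([C:7]#[N+:8][S-:4])cc1.COC(=O)[CH:5]=[CH2:6]>>COC(=O)[C@H:5]1[C:7](c2ccc(Cl)cc2)=[N:8][S:4][CH2:6]1`. On the left stands a nitrile sulfide: C7 carries a benzene ring with a chlorine atom para to it, C7 is triple-bonded to N8, and N8 is bonded to S4. As drawn, N8 bears a formal positive charge and S4 a formal negative charge, so the chain of C7, N8 and S4 has a carbon at one end and a sulfur at the other. On the right stands methyl acrylate, whose double bond joins C5 and C6. C5 carries the methyl ester group and one hydrogen; C6 is a methylene end with two hydrogens. Each partner therefore offers two termini, and the new connections must arise at these four atoms. The product shows how they pair: C7 is bonded to C5, the carbon with the ester group, and S4 is bonded to C6, the methylene end. N8 stays between C7 and S4, and C5 and C6 stay bonded to each other, so a ring of five atoms closes, made up of C5, C7, N8, S4 and C6. Two bonds form in this one step, C7-C5 and S4-C6. C5-C6 drops to a single bond. C7-N8, triple on the left, is a double bond in the product, and that double bond lies within the ring. The formal charges on N8 and S4 are gone in the product, which is neutral at every atom as drawn. The ester group now stands on a ring carbon, C5, next to C7 with its chlorophenyl group, and C5 is a stereocentre as drawn. How high is the barrier to this ring closure?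

No structure was relaxed in a solvent: each number there rests on single points at the gas-phase geometries and is set against the gas phase; energies are electronic, at B3LYP-D3(BJ)/def2-SVP, the barrier counted from the complex of the two partners; 0.5 kcal/mol or less counts as about the same. For this ring closure the calculation finds a barrier of 9.8 kcal/mol in the gas phase. In the conductor-like model acetonitrile raises the barrier by 0.9 kcal/mol and toluene raises it by 0.4 kcal/mol: the second counts as about the same as in the gas phase. In SMD acetonitrile raises the barrier by 1.4 kcal/mol and toluene raises it by 1.0 kcal/mol. The two continuum models part most for toluene: SMD gives a barrier 0.6 kcal/mol higher than the conductor-like model. The charges are IAO charges. The labelled atoms are C7, N8 and S4 of the nitrile sulfide and C5 and C6 of the acrylate: C7-C5 and S4-C6 form, C7-N8 is triple on the left and double in the product, and C5-C6 drops to a single bond. The labelled atoms bear 0.17 e more charge, whatever its sign, at the transition state than at the reactant end of the path. Of every 100 steps computed alike whose labelled atoms bear over 0.10 e more charge, signs aside, at the transition state, acetonitrile in the conductor-like model lowers the barrier in 64, leaves it about the same in 20 and raises it in 16: this step is one of the 16 with the higher barrier; in SMD acetonitrile raises this step's barrier.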